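Notes to self on `[H]/N=[C:4](\[C:6](N)=[CH:1]\C)[N:9](C)C>>[H]/N=[C:4]1/[C:6](N)([N:9](C)C)[CH:1]1C`. Reading the reactant `[H]/N=[C:4](\[C:6](N)=[CH:1]\C)[N:9](C)C` as drawn: C4 is the amidine carbon, double-bonded to an imine nitrogen that bears a hydrogen, single-bonded to the dimethylamino nitrogen N9 and to C6. C6 bears a primary amino group and is double-bonded to C1. C1 has one hydrogen and a methyl group. In the product `[H]/N=[C:4]1\[CH:1](C)[C:6]1(N)[N:9](C)C` the three carbons C4, C6 and C1 make a three-membered ring, the imine stays outside the ring on C4, and N9 sits on C6 next to the amino group.

The bookkeeping is then this. C4-C1 forms and closes the ring. N9-C6 forms. N9-C4 breaks. C6-C1 drops to a single bond. The dimethylamino group changes from one carbon to its neighbour, and the reacting atoms C4, N9, C6 and C1 make a ring of four at the saddle point.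

Questions to put to the transition state: how long are the three forming and breaking bonds there? Is N9 held by C4, by C6, or by both? Has the ring closure come as far as the change at nitrogen?

Geometry to begin with. The saddle point shows C4-C1 measuring 1.66 Å at the transition state. For the two bonds at nitrogen, N9-C6 at the transition state, 1.96 Å, is longer than N9-C4, 1.55 Å.

For how far each has come I need bond orders; bond orders are Wiberg bond orders in the IAO basis and charges are IAO charges, at B3LYP-D3(BJ)/def2-SVP on the data set's geometries. On the carbon-carbon closure, C4-C1 has made 74% of its change in bond order at the transition state. On the nitrogen side, N9-C6 has made 37% of its change in bond order, and N9-C4 has made 39% of its change in bond order. Setting the closure against the new bond to nitrogen: C4-C1 is further along than N9-C6 at the transition state. Comparing the two bonds at N9, at the transition state, N9-C4 and N9-C6 are about equally far along. What about the former double bond? The calculation gives a bond order of 0.99 for C6-C1 at the transition state. Does the saddle point look like one side or the other? Averaged, the three forming and breaking bonds have made 50% of their change in bond order on average, and this is a central transition state.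

Now the energies. Convention for these notes: energies are given in electronic energy at B3LYP-D3/TZVP in the gas phase, unless something else is named, and a barrier is counted from the reactant as the data set optimised it on its own. Bond orders and charges are ours, at B3LYP-D3(BJ)/def2-SVP on the geometries of the RGD1 data set; the energies are that set's own, at B3LYP-D3/TZVP; the set assigned the saddle point to this reaction with a trained classifier, and it reports no path followed from it at a DFT level. How high is the climb to this four-atom arrangement? The calculation gives a barrier of 93.9 kcal/mol in electronic energy at B3LYP-D3/TZVP in the gas phase (above the reactant as the data set optimised it on its own). How do the open-chain amidine and the three-membered ring compare? The calculation gives a reaction energy in electronic energy at B3LYP-D3/TZVP in the gas phase (between the molecules of the two sides, each as the data set optimised it on its own) that comes to 35.3 kcal/mol. For the ring opening back to the amidine, the calculation gives a reverse barrier in electronic energy at B3LYP-D3/TZVP in the gas phase (above the product as the data set optimised it on its own) that comes to 58.6 kcal/mol.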